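What the forecaster could see was a drawing with labelled atoms and a list of the bonds that change. What it could not see was any number from the calculation. The drawing is `F[C:9]1=[CH:1][C:6](=[O:5])[C:8](=[O:3])[O:7]1>>F[C:9]([CH:1]=[C:6]=[O:5])=[O:7].[C-:8]#[O+:3]`.

As drawn, from left to right, this step is a loss of carbon monoxide from a furan-2,3-dione to an alpha-oxoketene.

I read it the way I read any scheme on a page. The ring in `[O:5]=[C:6]1[CH:1]=[C:9](F)[O:7][C:8]1=[O:3]` has five atoms: O7, C8, C6, C1 and C9. C8 carries O3 and C6 carries O5, so two carbonyl carbons sit side by side. O7 bridges C8 and C9, and the fluorine sits on C9. Two bonds break, O7-C8 and C8-C6, and both of them belong to C8. That carbon leaves with O3 as `[C-]#[O+]`. The other four ring atoms open into `[O:5]=[C:6]=[CH:1][C:9](=[O:7])F`. On the way, O7-C9 rises to a double bond, C6-C1 rises to a double bond, C8-O3 rises to a triple bond, and C1-C9 drops to a single bond.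

From these structures one would expect the two breaking bonds to behave differently. The forecaster reasoned that C8-C6 should be weak because it links two carbonyl carbons. It reasoned that O7-C8 should resist stretching longer because lone-pair donation from O7 into the carbonyl at C8 would reinforce it. The forecaster therefore expected C8-C6 to be stretched much further than O7-C8 at the transition state. The forecaster reasoned that the fluorine on C9 and the forming ketene would ease the opening by delocalization. It judged that this should bring down the cost of a step that breaks two sigma bonds. The forecaster pictured one bond largely broken and the other partly intact at the transition state. It pictured the product geometry as still distant. The forecaster concluded that the transition state should be central.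

Now to the calculation, and to the question any chemist planning this step asks. How high is the climb? The level is ωB97M-V/def2-TZVP//B3LYP-D3(BJ)/def2-SVP in the gas phase and the energies are given in free energy (harmonic, 1 atm), unless something else is named; a barrier is counted from the reactant at its lowest located minimum. The calculation gives a barrier of 10.8 kcal/mol in free energy (harmonic, 1 atm) above the reactant at its lowest located minimum at ωB97M-V/def2-TZVP//B3LYP-D3(BJ)/def2-SVP in the gas phase. The blind forecast of 30.0 kcal/mol for the barrier in free energy (harmonic, 1 atm) above the reactant at its lowest located minimum at ωB97M-V/def2-TZVP//B3LYP-D3(BJ)/def2-SVP in the gas phase lies 19.2 kcal/mol over the calculated value. For the step as a whole there is a reaction energy of -17.4 kcal/mol in free energy (harmonic, 1 atm) between the separate, relaxed molecules of the two sides at ωB97M-V/def2-TZVP//B3LYP-D3(BJ)/def2-SVP in the gas phase.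

Next come the two bonds to C8. Take the oxygen side. The drawn ring carries O7-C8 measuring 1.42 Å at the reactant end of the path, and the stretched structure has O7-C8 measuring 2.13 Å at the transition state. The forecast of 1.75 Å for O7-C8 is 0.38 Å shorter than the calculated value. On the carbon side the ring carries C8-C6 measuring 1.57 Å at the reactant end of the path, and against that stands C8-C6 measuring 1.89 Å at the transition state. The forecast of 2.10 Å for C8-C6 is 0.21 Å longer than the calculated value.

Lengths give the geometry, and the electrons come next. Charges are IAO charges and bond orders are Wiberg bond orders in the IAO basis, at B3LYP-D3(BJ)/def2-SVP. The ring oxygen has -0.31 e on O7 at the reactant end of the path and then -0.41 e on O7 at the transition state. The carbon that leaves has 0.47 e on C8 at the reactant end of the path and then 0.35 e on C8 at the transition state. The ketene carbon has 0.30 e on C6 at the reactant end of the path and then 0.39 e on C6 at the transition state.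

What do the new bonds look like at the saddle point? The leaving fragment has C8-O3 with a bond order of 2.42. The opening chain has O7-C9 with a bond order of 1.62, C6-C1 with a bond order of 1.41 and C1-C9 with a bond order of 1.20. The ketene end has O5-C6 with a bond order of 1.88. The two bonds to C8 stand with O7-C8 with a bond order of 0.20 and C8-C6 with a bond order of 0.50.

How far has each of those two bonds come? The path has a single stage, and along the path O7-C8 changes before C8-C6. O7-C8 has made 79% of its change in bond order at the transition state, and C8-C6 has made 42% of its change in bond order. The two breaking bonds have made 61% of their change in bond order on average, with a synchronicity of 0.70 at the transition state. The blind forecast that the transition state would be central does not hold: the transition state is late.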